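We start at the reactant end of the path, where every bond is still as drawn and the two molecules on the board are separate. The whole step, with labels on the reacting atoms, runs as `C/[CH:4]=[S+:2]/[O-:8].CC(C)(C)[C:6]#[CH:5]>>CC(C)(C)[C:6]1=[CH:5][C@H:4](C)[S:2][O:8]1`. On the left stands `C/[CH:4]=[S+:2]/[O-:8]`. Its C4 carries a methyl group and one hydrogen and is doubly bonded to S2, which bears a positive formal charge; S2 is also bonded to O8, which bears a negative one. Beside it stands `[CH:5]#[C:6]C(C)(C)C`, a terminal alkyne: C5 carries the hydrogen, C6 carries the tert-butyl group, and the two are joined by a triple bond.

As drawn, from left to right, this step is a 1,3-dipolar cycloaddition of a sulfine (a thiocarbonyl oxide) to an alkyne.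

Now we read across the arrow to `C[C@H:4]1[CH:5]=[C:6](C(C)(C)C)[O:8][S:2]1`. Two bonds form: C4-C5 and O8-C6. The product is a five-membered ring, and going round it we meet C4, S2, O8, C6 and C5. The new bonds tie each end of the sulfine to one carbon of the alkyne: C4 to the terminal carbon C5, and O8 to C6, the carbon with the tert-butyl group. C4-S2 drops to a single bond, and C5-C6 stands as a double bond in the product. Neither S2 nor O8 carries a formal charge there.

That gives us two new bonds to watch, and we want numbers for them along the path. Unless something else is named, an energy here is an electronic energy at B3LYP-D3(BJ)/def2-SVP in the gas phase, and a barrier is counted from the complex of the two partners. For the bonds, by bond order is meant the Wiberg bond order in the IAO basis.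

We look at the pairs C4 with C5 and O8 with C6 on the computed path: 2% into the stretch of the path in which the bonds change, the electronic energy at B3LYP-D3(BJ)/def2-SVP in the gas phase stands at 8.8 kcal/mol above the complex of the two partners; C4-C5 is 2.59 Å long (bond order 0.07), O8-C6 is 2.68 Å long (0.05).

Where does the transition state lie? The transition state comes at 34% of the stretch of the path in which the bonds change. Judged by how far the bond changes have come, the transition state is early.

How high is the path at that point? The climb comes out as a barrier of 16.7 kcal/mol in electronic energy above the complex of the two partners at B3LYP-D3(BJ)/def2-SVP in the gas phase. Beside it stands a barrier of 23.8 kcal/mol in electronic energy above the complex of the two partners at ωB97M-V/def2-TZVP//B3LYP-D3(BJ)/def2-SVP in the gas phase.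

We return to C4-C5 and O8-C6 on the computed path: 34% into the stretch of the path in which the bonds change, the electronic energy at B3LYP-D3(BJ)/def2-SVP in the gas phase stands at 16.7 kcal/mol above the complex of the two partners; C4-C5 is 2.12 Å long (bond order 0.39), O8-C6 is 2.37 Å long (0.23). The point at 34% of that stretch is not the path's end: its energy stands 75.3 kcal/mol above the minimum at the product end of the path. Across the whole path the calculation has a reaction energy of -58.6 kcal/mol in electronic energy between the minima at the two ends of the path at B3LYP-D3(BJ)/def2-SVP in the gas phase.

Do the two new bonds change together, or one after the other? Along the path O8-C6 lags behind C4-C5. C4-C5 reaches half of its change at 40% of the stretch of the path in which the bonds change, and O8-C6 reaches half of its change at 59% of that stretch. Oxidised sulfur needs a larger basis than def2-SVP. This step's reaction energy is better taken from ωB97M-V/def2-TZVP, which on the same geometries gives -49.6 kcal/mol.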